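`C[c:5]1[n:9][n:4](-c2ccncc2)[c:2](=O)[o:1]1>>C[C:5]#[N+:9][N-:4]c1ccncc1.O=[C:2]=[O:1]`

`C[c:5]1[n:9][n:4](-c2ccc(Cl)cc2)[c:2](=O)[o:1]1>>C[C:5]#[N+:9][N-:4]c1ccc(Cl)cc1.O=[C:2]=[O:1]`

The two reactions shown share their class: either one, taken from left to right as drawn, is a loss of carbon dioxide from a 1,3,4-oxadiazol-2(3H)-one to a nitrile imine.

Same in the 4-pyridyl member and the 4-chlorophenyl member: the left-hand side is one molecule, a five-membered ring of O1, C2, N4, N9 and C5, with a methyl group on C5 and a carbonyl oxygen on C2. The right-hand side is two molecules in each member. One is the carbon dioxide, made of C2, O1 and the former carbonyl oxygen. The other is an open chain: the methyl group on C5, then N9, then N4. Bonds gone, same for both: C5-O1 and N4-C2 break, so the five-membered ring is absent on the right. Bonds the right has and the left lacks: no new atom pair gets joined; C5-N9 is drawn triple on the right and C2-O1 double. Formal charges on the right: plus on N9, minus on N4. Now the one change between members: the aryl group on N4. It stands directly on an atom whose bond breaks, on both sides of the arrow. Its ring is six-membered, and what differs is the position opposite the carbon attached to N4, further off from the reacting atoms: a ring nitrogen in the 4-pyridyl member, a carbon bearing chlorine in the 4-chlorophenyl member.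

A reaction energy is, for both members, the difference between the separate, relaxed molecules of the two sides, left-hand side subtracted from right-hand side; at neither level is a structure relaxed again: reactants and products stand as optimised at B3LYP-D3(BJ)/def2-SVP; two reaction energies within 1.0 kcal/mol of each other are too close to call; otherwise the more negative one is named as the lower; what is compared throughout is the electronic reaction energy in the gas phase.

At M06-2X/def2-TZVP the reaction energy of the 4-pyridyl member is 44.5 kcal/mol and that of the 4-chlorophenyl member 46.0 kcal/mol; the two differ by 1.5 kcal/mol, with the 4-pyridyl member the lower.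

Taken at ωB97M-V/def2-TZVP, the reaction energy is 47.6 kcal/mol in the 4-pyridyl member's case and 48.9 kcal/mol in the 4-chlorophenyl member's; the difference comes to 1.3 kcal/mol, and the lower value belongs to the 4-pyridyl member.

Run the 4-chlorophenyl member's reaction forwards and the 4-pyridyl member's backwards, on paper: the energy of that exchange is the 4-chlorophenyl member's reaction energy less the 4-pyridyl member's.

Between M06-2X/def2-TZVP and ωB97M-V/def2-TZVP the shifts in reaction energy are +3.1 kcal/mol for the 4-pyridyl member, +2.9 kcal/mol for the 4-chlorophenyl member; the difference between the two changes by 0.2 kcal/mol, from +1.5 kcal/mol to +1.3 kcal/mol.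

The count for this class covers 86 pairs built from 41 reactions: the median shift of a reaction energy is 2.9 kcal/mol in size, the median change of a difference 0.2 kcal/mol; eight in ten differences change by 0.9 kcal/mol or less; for the 59 pairs that can be ranked at M06-2X/def2-TZVP, the ranking at ωB97M-V/def2-TZVP is the same in 55, reversed in none and too close to call in 4; this pair was itself counted.

For a pair of the class that was not counted, take the difference at ωB97M-V/def2-TZVP to be its value at M06-2X/def2-TZVP: within 0.9 kcal/mol of that value eight times out of ten; the ranking is kept in 55 of 59 ranked pairs; for a single reaction energy the median shift is 2.9 kcal/mol, two times the difference's 0.2 kcal/mol or more; agreement between the two settings is counted; the accuracy of either level is a separate matter.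

This pair's own difference changes by 0.2 kcal/mol between the two settings, within the rule's 0.9 kcal/mol; the 4-pyridyl member stays the lower member, at M06-2X/def2-TZVP and at ωB97M-V/def2-TZVP.

How often such an estimate holds was counted on some computed cases of the class; for further cases it may hold less often.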